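`O=[S@@:6]1[CH2:8][CH:5]=[CH:7][CH2:9][O:4]1>>O=[S:6]=[O:4].[CH2:8]=[CH:5][CH:7]=[CH2:9]`

`O=[S@@:6]1[CH2:8][C:5](c2ccccc2Cl)=[CH:7][CH2:9][O:4]1>>O=[S:6]=[O:4].Clc1ccccc1[C:5](=[CH2:8])[CH:7]=[CH2:9]`

Each of the two reactions drawn here, read from left to right, is a retro-hetero-Diels-Alder loss of sulfur dioxide from a sultine to a diene.

One change separates the two structures: C5 carries a hydrogen atom in the hydrogen member and a 2-chlorophenyl group in the 2-chlorophenyl member. That group is bonded to C5 through a ring carbon, with the chlorine on the neighbouring ring carbon. The rest of the drawing is shared. Each reactant is a six-membered ring made of S6, C8, C5, C7, C9 and O4. S6 also bears an oxygen outside the ring, C8 and C9 are methylene carbons, and C5-C7 is the ring's double bond.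

Two bonds break in both members: C8-S6 and C9-O4. No bond forms between atoms that were apart. Among the bonds that remain, C5-C7 drops to a single bond, while C8-C5, C7-C9 and O4-S6 each rise to a double bond. C5 belongs to neither breaking bond; it stands next to C8, the carbon that parts from S6.

S6 departs with O4 and its other oxygen as sulfur dioxide. C8, C5, C7 and C9 remain as an open four-carbon chain, the diene: butadiene in the hydrogen member, and in the 2-chlorophenyl member a diene with that group on the inner carbon C5.

The zero of both barriers is the reactant at its lowest located minimum; gaps of 1.0 kcal/mol or less are left uncalled; the energies in both media rest on the geometries optimised in the gas phase; the barriers are given in electronic energy, all of them at B3LYP-D3(BJ)/def2-SVP. For the hydrogen member the barrier in the gas phase is 21.5 kcal/mol, for the 2-chlorophenyl member it is 19.6 kcal/mol; the 2-chlorophenyl member's is the lower by 1.9 kcal/mol. The barriers in a conductor-like polarizable continuum model of toluene are 21.4 kcal/mol for the hydrogen member and 19.5 kcal/mol for the 2-chlorophenyl member, a gap of 1.9 kcal/mol with the 2-chlorophenyl member as the lower. The change from the gas phase to the conductor-like model of toluene moves the hydrogen member's barrier by -0.1 kcal/mol and the 2-chlorophenyl member's by -0.1 kcal/mol: taken as the 2-chlorophenyl member's barrier less the hydrogen member's, the gap is -1.9 kcal/mol before the change and after, the same to the tenth. Across 240 counted pairs of 221 reactions in this class, barriers move by 0.3 kcal/mol in the median, gaps by 0.2 kcal/mol, each taken without its sign; in eight of ten pairs the gap moves by 0.4 kcal/mol at most; where the gap is called in the gas phase, in 117 pairs, the order holds in the conductor-like model of toluene in 112, turns in none and is too close to call in 5; this pair is one of those counted. Should a further pair of this class come up, take the gap in the gas phase as the estimate of the gap in the conductor-like model of toluene, usually to within 0.4 kcal/mol; the barriers themselves move somewhat further: 0.3 kcal/mol in the median against 0.2 kcal/mol, less than twice as far; these numbers are on the change of medium alone, not on how true the continuum model is. Worked on this pair: a move of 0.0 kcal/mol, within the allowance of 0.4 kcal/mol; the order of the two holds, with the 2-chlorophenyl member the lower in the gas phase as in the conductor-like model of toluene.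

How often such an estimate holds was counted on some computed cases of the class; for further cases it may hold less often.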